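`O=[S@@:2](c1ccccc1)[O:6][CH2:3][CH:5]=[CH2:7]>>O=[S:2](c1ccccc1)([CH2:7][CH:5]=[CH2:3])=[O:6]`

`COc1cccc([S@@:2](=O)[O:6][CH2:3][CH:5]=[CH2:7])c1>>COc1cccc([S:2](=O)([CH2:7][CH:5]=[CH2:3])=[O:6])c1`

One class holds both reactions shown: taken from left to right as drawn, either one is a [2,3] rearrangement of an allyl sulfinate to an allyl sulfone.

The phenyl member and the 3-methoxyphenyl member are built on one shared core: an aryl ring on sulfur S2 and an allyl chain of the three carbons C3, C5 and C7. On the left-hand side of each, S2 carries the aryl ring, one doubly bonded oxygen and the singly bonded O6. O6 is joined to the chain at its methylene carbon C3, C5 is the middle carbon, and the chain's double bond runs from C5 to the methylene end C7. On the right-hand side of each stands the sulfone: S2 carries the aryl ring, two doubly bonded oxygens, one of them O6, and the chain, now joined through C7. The new bond is C7-S2, and C3-O6 is lost. O6-S2 rises to a double bond, C7-C5 drops to a single bond and C5-C3 rises to a double bond, which leaves C3 as the methylene end. The one change from member to member is on the aryl ring. The phenyl member has a plain phenyl ring on S2. The 3-methoxyphenyl member has a methoxy group on that ring, meta to the carbon bound to S2. The ring stands directly on S2, an atom whose bonds change; on both sides, the methoxy group stands further off, out on the ring.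

Lower means further towards the negative; at 1.0 kcal/mol or less apart, two reaction energies are too close to call; what is compared throughout is the electronic reaction energy in the gas phase; structures are not part of the comparison: reactants and products are those optimised at B3LYP-D3(BJ)/def2-SVP for both levels; one definition serves both members: right-hand side less left-hand side, taken between the reactant and the product, each at its lowest located minimum.

The phenyl member has a reaction energy of 0.4 kcal/mol at B3LYP-D3(BJ)/def2-SVP, the 3-methoxyphenyl member one of 1.4 kcal/mol; with a difference of 1.0 kcal/mol no lower member is named.

At B3LYP-D3(BJ)/def2-TZVP the phenyl member shows a reaction energy of -13.4 kcal/mol, the 3-methoxyphenyl member one of -12.3 kcal/mol, so that the phenyl member lies 1.1 kcal/mol lower.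

The difference, the 3-methoxyphenyl member's reaction energy less the phenyl member's, is itself a reaction energy: that of a formal exchange, the 3-methoxyphenyl member's reaction run forwards and the phenyl member's run backwards.

From B3LYP-D3(BJ)/def2-SVP to B3LYP-D3(BJ)/def2-TZVP, -13.8 kcal/mol is the shift of the phenyl member's reaction energy and -13.7 kcal/mol that of the 3-methoxyphenyl member's; the difference was +1.0 kcal/mol and becomes +1.1 kcal/mol: a change of 0.1 kcal/mol.

In this class, where 98 pairs of 66 reactions are counted, signs aside, the median is 14.0 kcal/mol for a reaction energy's shift and 0.4 kcal/mol for a difference's change, and 0.8 kcal/mol bounds the change in eight pairs out of ten; of 62 pairs with a lower member at B3LYP-D3(BJ)/def2-SVP, that member is still the lower at B3LYP-D3(BJ)/def2-TZVP in 54, the other one in none, and the call is too close in 8; this pair is one of the pairs counted for the class.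

On a further pair from this class, take the difference as it stands at B3LYP-D3(BJ)/def2-SVP and use that value at B3LYP-D3(BJ)/def2-TZVP: eight pairs out of ten stay within 0.8 kcal/mol; the lower member stays the lower in 54 of 62 pairs that can be ranked; one reaction energy alone shifts by 14.0 kcal/mol in the median, at least double the 0.4 kcal/mol of a difference; the 0.8 kcal/mol reflects how the differences scatter, not how accurate either level is.

Held against that rule, this pair's difference changes by 0.1 kcal/mol, within the rule's 0.8 kcal/mol; and a ranking is possible at B3LYP-D3(BJ)/def2-TZVP (the phenyl member lower) but not at B3LYP-D3(BJ)/def2-SVP.

How often such an estimate holds was counted on some computed cases of the class; for further cases it may hold less often.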